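The reactant carries a methyl group, an amino group and a hydroxyl group on one saturated carbon, which is joined to an alkene bearing two hydroxyl groups and a further amino group. The whole step is `N/C(O)=C(/O)[C:4](N)([OH:3])[CH3:5]>>N/C(O)=C(/O)[C:4](N)=[O:3].[CH4:5]`. As drawn, C4-C5 breaks, O3-H3 breaks and C5-H3 forms, leaving an amide and methane. In the calculation, where the path ends, the product molecules lie side by side in one complex.

Atom by atom, the IAO charge, at B3LYP-D3(BJ)/def2-SVP, in e at the reactant end of the path, then at the transition state, then at the product end: H3 0.35, 0.32, 0.14; O3 -0.55, -0.58, -0.51; C4 0.32, 0.43, 0.40; C5 -0.39, -0.74, -0.54.

C5 is the methyl carbon, bonded in the reactant to the saturated carbon and in the product to four hydrogen atoms; at the transition state C5 is more negative than at the reactant end of the path, by 0.35 e, and than at the product end, by 0.20 e. C4 is the saturated carbon that holds the amino group and the hydroxyl oxygen and becomes the carbonyl carbon of the amide; the largest shift toward positive charge among the named atoms on the way to the transition state is C4's: 0.11 e. Taken together, the named atoms bear more charge, whatever its sign, at the transition state than at either end of the path.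

Once more in the order reactant end of the path, transition state, product end, the bonds that change have these Wiberg orders (IAO basis, at B3LYP-D3(BJ)/def2-SVP): C5-H3 0.00, 0.26, 0.97; O3-H3 0.84, 0.52, 0.00; C4-C5 0.98, 0.25, 0.00; C4-O3 0.93, 1.07, 1.60.

The reacting atoms form a ring of four atoms at the transition state, in which the hydroxyl hydrogen H3 lies between O3 and the methyl carbon. Within that ring, of the bonds that form or break, C4-C5, which breaks, has come furthest at the transition state, 75% of its change in bond order, and C5-H3, which forms, least, 26%. Added up over the changing bonds that end at one atom, the Wiberg orders at the reactant end of the path, at the transition state and at the product end come to: C5 (C5-H3 and C4-C5): 0.98, 0.51, 0.97, lowest at the transition state; C4 (C4-C5 and C4-O3): 1.91, 1.32, 1.60, lowest at the transition state. Where a labelled atom with two or more changing bonds is more negative at the transition state than at either end of the path, the sum of these bonds' orders is lowest at the transition state, by 0.10 or more against both ends, in 95 of every 100 such atoms in the steps computed for this set as this one was, neither lowest nor highest by that much in 5, and highest in 0; C5 belongs to the 95 with the lowest sum at the transition state.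

For the release of methane from the carbon next to the alkene, the computed path shows a 68.4 kcal/mol barrier in electronic energy above the minimum at the reactant end of the path at ωB97M-V/def2-TZVP//B3LYP-D3(BJ)/def2-SVP in the gas phase.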